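Take what is drawn: `c1c(cc2ccccc2c1)COc1c(F)c(c([N+]([O-])=O)[c:4](c1F)[O-:9])F.[CH3:7][Br:3]>>c1(F)c(c(c([c:4]([O:9][CH3:7])c1[N+](=O)[O-])F)OCc1cc2c(cc1)cccc2)F.[Br-:3]`. O9 carries the negative charge and sits on the ring carbon C4. One ring neighbour of C4 bears the nitro group and the other bears a fluorine; the ring also holds two further fluorines and the naphthylmethoxy group. C7 is a methyl carbon, and its one heavy neighbour is Br3. Two bonds change as drawn: O9-C7 forms and C7-Br3 breaks. As drawn, the step is a halide displacement at carbon by an aryloxide.

That much needs no computation. What has to be known next is a height: how high is the barrier of this step? And is there one answer, or do several correct numbers belong to this one saddle point? Any height needs its convention named: gas-phase electronic energy is meant, counted from the separate molecules, save where noted. The source of energies and structures is OrbMol v2 (a neural network potential). The calculation gives the saddle point a barrier of 3.4 kcal/mol in electronic energy above the separated molecules. One starting conformer underlies the barrier.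

Is a bare electronic energy all that has to be known? It contains no vibrations, no temperature and no standard state. Free energy brings these in, with one further choice for the soft vibrations. The treatment of low modes after Grimme gives each vibration an entropy between that of a harmonic oscillator and that of a free rotor, nearer the rotor the softer the vibration, while zero-point energy and enthalpy stay harmonic. The barrier from the separate molecules climbs by 13.2 kcal/mol when free energy (298 K, 1 atm, low modes treated after Grimme) replaces electronic energy. The free-energy figure for the saddle point is a barrier of 16.6 kcal/mol in free energy above the separate molecules.

One question remains: counted from what? The zero so far has been the separate molecules. The two partners also form a bound pair at a minimum of its own, and a sceptic asks what that second zero does to the figures. The saddle point then shows a barrier of 14.4 kcal/mol in electronic energy above the complex of the two partners. From the two partners' complex the electronic barrier is 11.0 kcal/mol higher than from the separated molecules. In free energy the saddle point shows a barrier of 16.1 kcal/mol in free energy above the two partners' complex. The potential imitates ωB97M-V/def2-TZVPD.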